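The bonds to be made and broken are read from the labelled reaction: `C=C[CH2:6][CH2:3][O:8][C:2](C(F)(F)F)=[O:4]>>C=C[CH:6]=[CH2:3].FC(F)(F)[C:2](=[O:8])[OH:4]`. As drawn, from left to right, this step is an ester pyrolysis (syn elimination of an acid from a carboxylic or carbonic ester). One bond forms, H6-O4, and two bonds break, H6-C6 and C3-O8. The reactant is the butenyl ester of trifluoroacetic acid: an open chain of four carbons, tied through the oxygen O8 to the carbonyl carbon C2. Along that chain, C3 is a methylene carbon bearing O8 and C6. C6 is a second methylene carbon, bearing H6, one further hydrogen and the vinyl group. The vinyl group lies outside the named atoms, and its double bond is drawn on both sides of the reaction. C2 has three neighbours: O8 by a single bond, O4 by a double bond, and the trifluoromethyl group, whose carbon-fluorine bonds stay as drawn. O4 is a terminal oxygen and bears no hydrogen in the reactant. No formal charge is drawn on any atom of the reactant or of the products. At the saddle point the reacting atoms form a ring of six atoms: C6, H6, O4, C2, O8 and C3. The step yields two molecules, butadiene and trifluoroacetic acid. In butadiene, C6-C3 rises to a double bond, which stands beside the double bond of the vinyl group; C6 now bears one hydrogen and C3 bears two. In the acid, O8-C2 rises to a double bond and C2-O4 drops to a single bond, so O8 is now the terminal oxygen and O4 is the hydroxyl oxygen, bearing the former H6. Both barriers count from the reactant at its lowest located minimum, at B3LYP-D3(BJ)/def2-SVP in the gas phase, with geometries and harmonic frequencies of that level; in this class one molecule passes through the saddle point. The energy that vibrations keep at absolute zero, the zero-point energy, differs between starting point and saddle point: that difference is added. The barrier goes from 45.8 kcal/mol in electronic energy to 41.0 kcal/mol with zero-point energy: by -4.8 kcal/mol. 208 reactions of the class are counted: their median correction is -4.7 kcal/mol, and four of five run from -5.1 kcal/mol to -4.2 kcal/mol. A margin of 0.5 kcal/mol around the electronic barrier less 4.7 kcal/mol took in at least four in five of these reactions: keep it for a further reaction. Here: 45.8 kcal/mol less 4.7 kcal/mol leaves 41.1 kcal/mol, against 41.0 kcal/mol computed: 0.1 kcal/mol apart, inside the margin.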